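The groups on the reacting atoms, read off `C[C@@:7]1(c2cccnc2)[CH2:6][CH:1]=[N:2]1>>C/[C:7](c1cccnc1)=[N:2]/[CH:1]=[CH2:6]`: C7 carries a methyl group and a pyridine ring, bound through the ring carbon meta to the pyridine nitrogen, and C7 is a stereocentre in the starting molecule. Next to it, C6 is a plain methylene with two hydrogens. C1 carries one hydrogen, and N2 carries no group at all. The reactant is a cyclic imine, a four-membered ring made of C7, C6, C1 and N2, with its double bond between C1 and N2. The ring opens when C6-C7 breaks. In the same step, C1-N2 drops to a single bond, while C6-C1 rises to a double bond and N2-C7 rises to a double bond. The product is an open chain: C6 is now a terminal methylene end, doubly bonded to C1, and C1 keeps its one hydrogen and links this new vinyl unit to N2. C7 keeps its methyl group and pyridine ring, has lost its stereocentre, and its new double bond to N2 is drawn in the (Z) form.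

The numbers of 46 reactions of our own computing, each, as drawn, a four-electron ring opening of a 1-azetine, stand together on a card (a summary in numbers, counted over reactions of one class) of this reaction's class; without exception they start from a 1-azetine with a methoxy or phenyl group at position 2 and a group at position 4, or a 4-methyl-1-azetine with a second group at position 4; for each the path counted is the one that forms the new carbon-nitrogen double bond in the (Z) form. Energies are electronic energies at ωB97M-V/def2-TZVP//B3LYP-D3(BJ)/def2-SVP in the gas phase; a barrier counts from the minimum at the reactant end of the path. 37.6 kcal/mol is the card's median barrier, and 35.7 kcal/mol to 41.6 kcal/mol holds eight of ten of its barriers. Tried on its own members, each left out in turn, the median of the others misses the calculated barrier by 1.8 kcal/mol on the mean; 65% of these estimates lie within two kcal/mol. Left out in its turn, this reaction is given 37.6 kcal/mol. Computed for this reaction itself, the barrier is 37.7 kcal/mol. Held against the range that eight in ten of the card's barriers fill, this barrier lies inside it. The estimate stands 0.1 kcal/mol too low, which is smaller than the 1.8 kcal/mol that the card errs by on the mean. At the saddle point, for C6-C7 eight of ten of the card's reactions have 2.15 Å to 2.19 Å, the card estimates 2.17 Å, and the calculation gives 2.17 Å.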